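Two bonds have to be made in `CCOC(=O)[C:4]#[N+:1][O-:3].C1CC1[C:7]#[CH:5]>>CCOC(=O)[c:4]1[n:1][o:3][c:7](C2CC2)[cH:5]1`: C4-C5 and O3-C7. Nothing marked in the drawing is cut outright; the bonds that must give something up are C4-N1 and C5-C7, each drawn triple on the left and each a link of a ring on the right. C4 carries the ester group, N1 a formal positive charge and O3 a formal negative charge. On the other partner, C7 carries the cyclopropyl ring and C5 its hydrogen. The ring of the product runs through C4, N1, O3, C7 and C5, five atoms with no formal charge drawn on any of them. The step drawn here, read from left to right, is a 1,3-dipolar cycloaddition of a nitrile oxide to an alkyne.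

The saddle point and the minima on both sides were optimised at B3LYP-D3(BJ)/def2-SVP in gas phase, and every other level named below is a single point on those geometries. At the saddle point the reacting atoms form a ring of five atoms. How high is the barrier to reach it at the level of the geometry, what do the other levels give for it, and how far does each stand from the geometry's own number?

Unless something else is named, an energy here is an electronic energy at B3LYP-D3(BJ)/def2-SVP in the gas phase and a barrier is counted from the separated molecules. On this footing the step has a 6.8 kcal/mol barrier at B3LYP-D3(BJ)/def2-SVP in the gas phase, in electronic energy, above the separated molecules. The single points begin with a 10.2 kcal/mol barrier at B3LYP/6-31G(d)//B3LYP-D3(BJ)/def2-SVP in the gas phase, in electronic energy, above the separated molecules. The next level of the series gives a 12.6 kcal/mol barrier at M06-2X/6-311+G(d,p)//B3LYP-D3(BJ)/def2-SVP in the gas phase, in electronic energy, above the separated molecules. The step then carries a 12.4 kcal/mol barrier at ωB97X-D/6-311+G(d,p)//B3LYP-D3(BJ)/def2-SVP in the gas phase, in electronic energy, above the separated molecules. The series closes with a 12.1 kcal/mol barrier at ωB97M-V/def2-TZVP//B3LYP-D3(BJ)/def2-SVP in the gas phase, in electronic energy, above the separated molecules.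

What separates the two ends of the step, the two starting molecules and the ring product? The calculation assigns the step a reaction energy of -86.0 kcal/mol at B3LYP-D3(BJ)/def2-SVP in the gas phase, in electronic energy, between the separate, relaxed molecules of the two sides. The single points on the same minima give a reaction energy of -84.9 kcal/mol at B3LYP/6-31G(d)//B3LYP-D3(BJ)/def2-SVP in the gas phase, in electronic energy, between the separate, relaxed molecules of the two sides and a reaction energy of -87.7 kcal/mol at M06-2X/6-311+G(d,p)//B3LYP-D3(BJ)/def2-SVP in the gas phase, in electronic energy, between the separate, relaxed molecules of the two sides. The remaining two levels give a reaction energy of -87.1 kcal/mol at ωB97X-D/6-311+G(d,p)//B3LYP-D3(BJ)/def2-SVP in the gas phase, in electronic energy, between the separate, relaxed molecules of the two sides and a reaction energy of -90.2 kcal/mol at ωB97M-V/def2-TZVP//B3LYP-D3(BJ)/def2-SVP in the gas phase, in electronic energy, between the separate, relaxed molecules of the two sides.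

Now the barriers once more, each set against the geometry's own level and taken in the same order. For the opening single point, with B3LYP-D3(BJ)/def2-SVP as the reference, B3LYP/6-31G(d)//B3LYP-D3(BJ)/def2-SVP gives a barrier, counted from the separated molecules, that is 3.4 kcal/mol higher, in electronic energy in the gas phase. For the second, with B3LYP-D3(BJ)/def2-SVP as the reference, M06-2X/6-311+G(d,p)//B3LYP-D3(BJ)/def2-SVP gives a barrier, counted from the separated molecules, that is 5.8 kcal/mol higher, in electronic energy in the gas phase. For the third, with B3LYP-D3(BJ)/def2-SVP as the reference, ωB97X-D/6-311+G(d,p)//B3LYP-D3(BJ)/def2-SVP gives a barrier, counted from the separated molecules, that is 5.6 kcal/mol higher, in electronic energy in the gas phase. For the last of the series, with B3LYP-D3(BJ)/def2-SVP as the reference, ωB97M-V/def2-TZVP//B3LYP-D3(BJ)/def2-SVP gives a barrier, counted from the separated molecules, that is 5.3 kcal/mol higher, in electronic energy in the gas phase.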